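`COC(=O)[C:2]#[N+:4][N-:3]C.CO[C@@H](C)[CH:1]=[O:6]`

Ring first. Five atoms end up in the ring where the bonds change: C2, N4, N3, C1 and O6. The reaction as drawn, so I can read it cold later: `COC(=O)[C:2]#[N+:4][N-:3]C.CO[C@@H](C)[CH:1]=[O:6]>>COC(=O)[C:2]1=[N:4][N:3](C)[C@H:1]([C@H](C)OC)[O:6]1`. The step drawn here, read from left to right, is a 1,3-dipolar cycloaddition of a nitrile imine to a carbonyl group. Partner A is `C[N-:3][N+:4]#[C:2]C(=O)OC`, which bears C2, N3 and N4, and partner B is `CO[C@@H](C)[CH:1]=[O:6]`, which bears C1 and O6.

Left side first. C2 is triple-bonded to N4, N4 carries the formal plus charge, and N3 next to it carries the formal minus charge. The chain of partner A runs C2, N4, N3, with C2 and N3 at its ends. C2 bears the methyl ester group and N3 bears a methyl group. In partner B, C1 is the aldehyde carbon, double-bonded to O6. C1 carries one hydrogen and, next to it, a stereocentre with a methoxy group and a methyl group.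

Now the right side. Two bonds form, C2-O6 and N3-C1, and they close the ring. O6-C1 drops to a single bond. C2-N4 is drawn double on this side. N3 and N4 are joined by a single line in both drawings, and the formal charges are gone.

Questions to carry to the saddle point. How long are the two new bonds there? Which partner hands over electrons? What does bending each partner cost? How high is the barrier, and where does the step end?

The optimised saddle point, with a single imaginary frequency of 258i cm-1, has lengths of 2.19 Å for C2-O6 and 2.11 Å for N3-C1 at the transition state. For scale, the product end of the path has a C2-O6 distance of 1.37 Å at the product end of the path and an N3-C1 distance of 1.47 Å.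

A note on conventions: bond orders are Wiberg bond orders in the IAO basis and charges are IAO charges, at B3LYP-D3(BJ)/def2-SVP. How far has each new bond come? C2-O6 has covered 20% of the way to its product bond order at the transition state, and N3-C1 has covered 30% of the way to its product bond order. The two forming bonds have made 25% of their change in bond order on average. This is an early transition state. The path runs in one stage, with a synchronicity of 0.78 at the transition state.

What about the bonds the partners bring with them? The saddle point has a bond order of 2.05 for C2-N4 at the transition state, a bond order of 1.63 for O6-C1 and a bond order of 1.46 for N3-N4.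

Now the electrons. Partner A has given up 0.15 e of charge at the transition state, and partner B has taken up 0.15 e of charge at the transition state. Atom by atom, at the oxygen of the new ring, the calculation has -0.38 e on O6 at the reactant end of the path and -0.45 e on O6 at the transition state.

Energies from here on, and the convention comes with them: unless the sentence names something else, read every energy as enthalpy at B3LYP-D3(BJ)/def2-TZVP on geometries from B3LYP-D3(BJ)/def2-SVP in the gas phase and every barrier as measured from the separated molecules.

What does the bending cost? The electronic distortion energy of partner A at B3LYP-D3(BJ)/def2-SVP in the gas phase, 14.2 kcal/mol, is larger than that of partner B, 5.4 kcal/mol. Against those costs stands an electronic interaction energy of -18.1 kcal/mol between the two distorted partners at the transition state at B3LYP-D3(BJ)/def2-SVP in the gas phase.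

How high is the barrier? One set of structures, the saddle point and the minima on both sides as optimised at B3LYP-D3(BJ)/def2-SVP, gives a barrier in enthalpy above the separated molecules in the gas phase of 2.2 kcal/mol at B3LYP-D3(BJ)/def2-SVP, 8.4 kcal/mol at B3LYP/6-31G(d), 6.2 kcal/mol at ωB97M-V/def2-TZVP and 6.0 kcal/mol at B3LYP-D3(BJ)/def2-TZVP.

Where does the step end? The calculation lands at a -43.4 kcal/mol reaction energy in enthalpy between the separate, relaxed molecules of the two sides at B3LYP-D3(BJ)/def2-TZVP//B3LYP-D3(BJ)/def2-SVP in the gas phase. For steps of this kind the more reliable ωB97M-V/def2-TZVP puts the reaction energy about 13 kcal/mol lower than B3LYP-D3(BJ)/def2-TZVP does, which would make it about -56 kcal/mol in enthalpy for this step.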